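What do the drawn structures show? The reactant `[H]/N=[C:9]1\[NH:7][CH:1]1[CH:6](C)C` is a ring of three atoms, C1, N7 and C9. C9 carries a nitrogen outside the ring, joined to it by a double bond. C1 carries the isopropyl group through its central carbon C6, and N7 carries one hydrogen.

What does the product look like? In `[H]/N=[C:9](/[CH:1]=[N:7]/[H])[CH:6](C)C` there is no ring. C9 keeps its outer nitrogen and its bond to C1, and the isopropyl group now stands on C9. C1 keeps one hydrogen and is joined to N7 by a double bond.

Which bonds have to change between the two pictures? C9-N7 breaks, and with it the ring is opened. C6-C1 breaks and C6-C9 forms, so the isopropyl group changes from one ring carbon to its neighbour. C1-N7 rises to a double bond. The reacting atoms C6, C1, N7 and C9 form a ring of four at the saddle point.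

What would one expect from the structures alone? The forecaster reasoned that the opening of the small ring would come first and that the alkyl shift would answer to it. It reasoned that cleavage at C9 would leave this carbon short of electrons, and that the isopropyl group would then be drawn from C1 toward it. The forecaster pictured C6 bridging the two carbons at the transition state. Since C9 was thought to be reached only late, the forecaster expected the old bond of C6 to be clearly stretched and the new one to be longer than it. The breaking bond should therefore have changed more than the forming one. On the barrier, the forecaster argued that the opened ring and the conjugated product should ease the step, while three bonds changing at once should keep it costly.

How long are the three bonds at the saddle point? The calculation gives lengths of 1.92 Å for C6-C1 and 2.37 Å for C9-N7 and 2.31 Å for C6-C9 at the transition state. On the old bond of the isopropyl group: the forecast of 2.00 Å for C6-C1 was 0.08 Å too long, which counts as a hit. On the new one: the forecast of 2.20 Å for C6-C9 was 0.11 Å too short, which counts as a hit.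

How far has each bond changed there? For this question, bond orders are Wiberg bond orders in the IAO basis and charges are IAO charges, at B3LYP-D3(BJ)/def2-SVP on the data set's geometries. For the ring bond, C9-N7 stands at 86% of its change in bond order at the transition state. For the two bonds of the migrating carbon, C6-C1 stands at 52% of its change in bond order, and C6-C9 stands at 26% of its change in bond order. On these two bonds of C6: the blind forecast that C6-C1 would be further along than C6-C9 at the transition state holds: at the transition state, C6-C9 is less advanced than C6-C1. Set against the ring bond, C9-N7 is further along than C6-C1 at the transition state.

What has become of the bond that turns into the new imine? The calculation finds C1-N7 with a bond order of 1.44 at the transition state.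

Where does the charge sit among the four reacting atoms? The calculation puts N7 with a charge of -0.68 e and C9 with a charge of 0.28 e. The other two atoms are C1 with a charge of 0.00 e and C6 with a charge of -0.08 e.

Which side does the saddle point look like? Over the bonds, the three forming and breaking bonds have made 54% of their change in bond order on average, and this is a central transition state.

How are the energies counted? In what comes next, energies are given in electronic energy at B3LYP-D3/TZVP in the gas phase, unless something else is named, and a barrier is counted from the reactant as the data set optimised it on its own. The RGD1 data set gives the energies, at B3LYP-D3/TZVP; ours, on the set's geometries, are the bond orders and charges, at B3LYP-D3(BJ)/def2-SVP; the set assigned the saddle point to this reaction with a trained classifier, and it reports no path followed from it at a DFT level. The data set lists this step in the opposite direction: the side told here as the reactant is the one that it lists as the product, and the barrier told here is counted from the data set's own energies of the saddle point and of that side.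

How high is the barrier? The calculation gives a barrier in electronic energy at B3LYP-D3/TZVP in the gas phase (above the reactant as the data set optimised it on its own) that comes to 60.7 kcal/mol. On this height: the blind forecast of 38.0 kcal/mol for the barrier in electronic energy at B3LYP-D3/TZVP in the gas phase (above the reactant as the data set optimised it on its own) was 22.7 kcal/mol too low.

How do the two sides compare? The calculation gives a reaction energy of -20.5 kcal/mol in electronic energy at B3LYP-D3/TZVP in the gas phase (between the molecules of the two sides, each as the data set optimised it on its own).

And the way back? For the reverse reaction the calculation gives a reverse barrier in electronic energy at B3LYP-D3/TZVP in the gas phase (above the product as the data set optimised it on its own) that comes to 81.2 kcal/mol.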